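How far along its path does the saddle point of this step lie, and does this step stand with the others of its class?

Let us go slowly and begin with the groups at the reacting atoms, which we read off the reaction as drawn: `C[c:1]1[n:7][n:9][n:6](-c2cccc(-c3ccc(Cl)cc3)c2)[n:5]1>>C[C:1]#[N+:5][N-:6]c1cccc(-c2ccc(Cl)cc2)c1.[N:7]#[N:9]`. As drawn, from left to right, this step is a loss of dinitrogen from a 2,5-disubstituted tetrazole to a nitrile imine.

Look at the atoms one at a time. The reactant, `C[c:1]1[n:7][n:9][n:6](-c2cccc(-c3ccc(Cl)cc3)c2)[n:5]1`, is a five-membered ring of one carbon and four nitrogens. Walking round it from C1, you meet N7, N9, N6 and N5, and then you are back at C1. C1 carries a methyl group, and its two ring neighbours are N5 and N7. N6 carries the aryl group, and its two ring neighbours are N5 and N9. That aryl group is a phenyl ring bound to N6 through one of its carbons. At the meta position of this ring sits a second phenyl ring, and this second ring bears a chlorine para to the link between the two rings. N5, N7 and N9 bear no substituent at all.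

Now for what happens to those atoms. Two bonds break, C1-N7 and N6-N9, and both are bonds of the ring. They are the two bonds that tie the pair N7 and N9 to the rest of the ring, so that pair leaves as `N#N`, dinitrogen. No bond forms between atoms that were apart in the reactant. One molecule goes in and two come out.

The other product is `C[C:1]#[N+:5][N-:6]c1cccc(-c2ccc(Cl)cc2)c1`, an open chain made of the three remaining ring atoms C1, N5 and N6, with N5 in the middle. On the product side, C1-N5 and N9-N7 are both drawn as triple bonds. N5 carries the formal positive charge and N6 the formal negative charge. The methyl group stays on C1 and the aryl group stays on N6, so the two substituents now sit at the two ends of the chain. The aryl group with its chlorine stands outside the bonds that change.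

The calculation followed the path from the saddle point down to both ends, so we can now ask how far C1-N7 and N6-N9 have come at that point.

Energies are electronic, at B3LYP-D3(BJ)/def2-SVP in the gas phase, counted from the minimum at the reactant end of the path; how far a bond has come means the share made of its change in Wiberg bond order between the path's two ends. 39.1 kcal/mol is the barrier, +18.3 kcal/mol the reaction energy. The saddle point in numbers: C1-N7 1.78 Å (bond order 0.53) and N6-N9 2.19 Å (bond order 0.31). On the mean the two breaking bonds have come 68% of their way at the saddle point; the 74 steps of its class computed alike show a median of 68%, eight of ten between 67% and 71%: this step lies at that median. Halved at the median of their reaction energies, +20.4 kcal/mol, these steps show a median of 68% at the saddle points of the less uphill half and of 69% in the other half: within a point of each other: in this class the two halves do not part; this step is of the less uphill half. Three classes computed alike, in the order of their median reaction energies, each with that median and with the median of how far the bonds have come at its saddle points: a 1,3-dipolar cycloaddition of an azomethine imine to an alkene, 120 steps: -37.5 kcal/mol, 31%; a 6 pi electrocyclic ring closure, 174 steps: -22.7 kcal/mol, 40%; this step's class, 74 steps: +20.4 kcal/mol, 68%. On a next step of this step's class allow for 3 points to either side of the class's median: eight of ten or more of its steps lie within that.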